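If the diene `C=C/C=C/C` and the aldehyde `O=CCc1ccncc1` close a ring together, which way round do they join, and how high is each barrier?

Let us begin with what all the paths share: the same two starting molecules, which with labels are `C/[CH:3]=[CH:6]/[CH:4]=[CH2:7]` and `c1cc(C[CH:1]=[O:5])ccn1`. In the diene, C3 carries the methyl group and C7 is the methylene end. C1 and O5 are the two atoms of the carbonyl group, and C1 is joined through a methylene group to the pyridine ring.

The fork lies in which end of the diene meets which atom of the carbonyl group. On the ortho paths, drawn as `C/[CH:3]=[CH:6]/[CH:4]=[CH2:7].c1cc(C[CH:1]=[O:5])ccn1>>C[C@@H:3]1[CH:6]=[CH:4][CH2:7][O:5][C@H:1]1Cc1ccncc1`, C3-C1 and C7-O5 form. On the meta paths, drawn as `C/[CH:3]=[CH:6]/[CH:4]=[CH2:7].c1cc(C[CH:1]=[O:5])ccn1>>C[C@H:3]1[CH:6]=[CH:4][CH2:7][C@H:1](Cc2ccncc2)[O:5]1`, C7-C1 and C3-O5 form. Either way two bonds form and a six-membered ring closes, with one oxygen in it. On all four paths C6-C4 rises to a double bond, and C3-C6, C4-C7 and C1-O5 drop to single bonds.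

Each pair then divides once more by name. The ortho pair leads to `C[C@@H]1C=CCO[C@H]1Cc1ccncc1` by the exo path and `C[C@H]1C=CCO[C@H]1Cc1ccncc1` by the endo path. The meta pair leads to `C[C@H]1C=CC[C@H](Cc2ccncc2)O1` by the exo path and `C[C@H]1C=CC[C@@H](Cc2ccncc2)O1` by the endo path. That makes four names for one pair of starting molecules.

Three questions are open now. How long are the new bonds at each transition state? Does the choice between ortho and meta show in the barrier? Does the choice between exo and endo show there too?

Follow the ortho pair up to the saddle points, where the reacting atoms form a ring of six atoms. The optimised exo structure shows lengths of 2.09 Å for C3-C1 and 2.00 Å for C7-O5 at the transition state of the exo ortho path. The endo structure has lengths of 2.05 Å for C3-C1 and 2.01 Å for C7-O5 at the transition state of the endo ortho path.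

The meta pair brings the other two bonds, with lengths of 2.02 Å for C7-C1 and 2.09 Å for C3-O5 at the transition state of the exo meta path, and lengths of 1.97 Å for C7-C1 and 2.13 Å for C3-O5 at the transition state of the endo meta path.

For how far each bond has come, and for the charges that appear below, by bond order is meant the Wiberg bond order in the IAO basis, by charge the IAO charge, at B3LYP-D3(BJ)/def2-SVP. Where along each path does the saddle point stand? The transition state is central in all four paths. Within one structure, the two new bonds can also be set against each other: at the transition state of the endo meta path, C7-C1 is further along than C3-O5.

Now for the heights. Unless the sentence names something else, read every energy as electronic energy at ωB97M-V/def2-TZVP on geometries from B3LYP-D3(BJ)/def2-SVP in the gas phase and every barrier as measured from the separated molecules. The calculation has the four paths in rising order of the barrier in electronic energy above the separated molecules at ωB97M-V/def2-TZVP//B3LYP-D3(BJ)/def2-SVP in the gas phase: the endo meta path, 19.8 kcal/mol, and the exo meta path, 20.7 kcal/mol, about the same; the endo ortho path, 23.9 kcal/mol; the exo ortho path, 25.6 kcal/mol.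

Look at the fork itself, between the two endo paths: the barrier in electronic energy above the separated molecules at ωB97M-V/def2-TZVP//B3LYP-D3(BJ)/def2-SVP in the gas phase of the endo meta path lies 4.1 kcal/mol below that of the endo ortho path. Within the meta pair, the barrier in electronic energy above the separated molecules at ωB97M-V/def2-TZVP//B3LYP-D3(BJ)/def2-SVP in the gas phase of the exo meta path and that of the endo meta path lie 0.9 kcal/mol apart, which counts as about the same. On that pair the verdict is plain: the endo meta path and the exo meta path lie too close to name a winner.

What else sets the four saddle points apart? Turn to O5, the atom that every path binds to a carbon of the diene. The ortho pair shows -0.44 e on O5 at the transition state of the exo ortho path, and -0.45 e on O5 at the transition state of the endo ortho path. The meta pair shows -0.47 e on O5 at the transition state of the exo meta path, and -0.49 e on O5 at the transition state of the endo meta path.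

Does the charge on O5 go along with the barrier?

Among the four paths, in every pair that differs in both, the lower barrier in electronic energy above the separated molecules at ωB97M-V/def2-TZVP//B3LYP-D3(BJ)/def2-SVP in the gas phase goes with the more negative charge on O5 at the transition state; in two further pairs the barrier differs though that charge does not.

Now the reaction energies. Across the four products the computed values stand in rising order of the reaction energy in electronic energy between the separate, relaxed molecules of the two sides at ωB97M-V/def2-TZVP//B3LYP-D3(BJ)/def2-SVP in the gas phase: the endo meta path, -30.7 kcal/mol, and the exo meta path, -29.7 kcal/mol, about the same; the exo ortho path, -27.7 kcal/mol, and the endo ortho path, -27.5 kcal/mol, about the same.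

Does the reaction energy go along with the barrier here?

Among the four paths, in every pair that differs in both, the lower barrier in electronic energy above the separated molecules at ωB97M-V/def2-TZVP//B3LYP-D3(BJ)/def2-SVP in the gas phase goes with the lower reaction energy between the separate, relaxed molecules of the two sides; in one further pair the barrier differs though the reaction energy does not.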